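`COC[C@H:2]([CH:1]=[CH2:3])[O:7][C:6]#[N:8]>>COC/[CH:2]=[CH:1]\[CH2:3][N:8]=[C:6]=[O:7]`

`CC(C)[C@@H:2]([CH:1]=[CH2:3])[O:7][C:6]#[N:8]>>CC(C)/[CH:2]=[CH:1]\[CH2:3][N:8]=[C:6]=[O:7]`

The pair shown is made of two reactions of a single class: from left to right as drawn, a [3,3]-sigmatropic rearrangement of an allylic cyanate or thiocyanate to an isocyanate or isothiocyanate each time.

Same in both: one molecule on each side, and the same labelled atoms doing the reacting. Left-hand side: an allylic cyanate, with O7 on C2, the cyano carbon C6 on O7, N8 at the end of the cyano group, and a vinyl unit, C1 and C3, on C2. Right-hand side: an isocyanate, with N8 on the methylene carbon C3. New on the right: N8-C3 forms. Gone from the left: O7-C2 breaks. C6-O7 rises to a double bond, C2-C1 rises to a double bond, and C1-C3 drops to a single bond. N8-C6 is a triple bond on the left and a double bond on the right. The changed group: methoxymethyl in the methoxymethyl member, isopropyl in the isopropyl member. On both sides it stands directly on C2, one of the atoms whose bonds change; on the right-hand side C2 is an end of the new double bond.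

A difference of 1.0 kcal/mol or less is too close to call; above that, the lower reaction energy is the more negative or less positive one; reactants and products keep the structures optimised at B3LYP-D3(BJ)/def2-SVP, at whichever level their energy is computed; gas phase and electronic energy are common to the four reaction energies; both reaction energies are defined alike: the difference between the reactant and the product, each at its lowest located minimum, with the left-hand side subtracted.

At B3LYP-D3(BJ)/def2-SVP the methoxymethyl member shows a reaction energy of -30.3 kcal/mol, the isopropyl member one of -28.1 kcal/mol: the methoxymethyl member is lower in reaction energy by 2.2 kcal/mol.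

At B3LYP-D3(BJ)/def2-TZVP the reaction energy of the methoxymethyl member is -27.6 kcal/mol and that of the isopropyl member -26.3 kcal/mol; the two differ by 1.3 kcal/mol, with the methoxymethyl member the lower.

Subtracting the methoxymethyl member's reaction energy from the isopropyl member's gives the energy of a formal exchange: the isopropyl member's reaction forwards, the methoxymethyl member's backwards.

Putting B3LYP-D3(BJ)/def2-TZVP in place of B3LYP-D3(BJ)/def2-SVP shifts the methoxymethyl member's reaction energy by +2.7 kcal/mol and the isopropyl member's by +1.8 kcal/mol: the difference goes from +2.2 kcal/mol to +1.3 kcal/mol, a change of 0.9 kcal/mol.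

The count for this class covers 206 pairs built from 148 reactions: this change of level shifts a reaction energy by 2.3 kcal/mol and the difference within a pair by 0.4 kcal/mol, median sizes; in eight pairs out of ten the difference changes by at most 0.8 kcal/mol; 152 pairs can be ranked at B3LYP-D3(BJ)/def2-SVP, and at B3LYP-D3(BJ)/def2-TZVP the ranking is unchanged in 145, reversed in none and lost, as too close, in 7; this pair was itself counted.

For one more pair from the class, the difference at B3LYP-D3(BJ)/def2-SVP is kept as the estimate at B3LYP-D3(BJ)/def2-TZVP, with 0.8 kcal/mol either way covering eight cases out of ten; the ranking is kept in 145 of 152 ranked pairs; single reaction energies are shifted at least twice as much, 2.3 kcal/mol against 0.4 kcal/mol in the median; the accuracy of either level is not what these counts test.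

This pair's own difference changes by 0.9 kcal/mol between the two settings, outside the rule's 0.8 kcal/mol; at B3LYP-D3(BJ)/def2-SVP as at B3LYP-D3(BJ)/def2-TZVP, the lower reaction energy belongs to the methoxymethyl member.

How often such an estimate holds was counted on some computed cases of the class; for further cases it may hold less often.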